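In `[N-:3]=[N+:6]=[O:4].CCOC(=O)[C:2]1=[CH:1]CCCC1>>CCOC(=O)[C@@:2]12CCCC[C@@H:1]1[N:3]=[N:6][O:4]2`, the reacting atoms of the alkene are C1 and C2, the two ends of the double bond in a cyclohexene ring. C2 carries an ethyl ester group, joined through its carbonyl carbon, and a ring methylene. C1 carries one hydrogen and a ring methylene. The step drawn here, read from left to right, is a 1,3-dipolar cycloaddition of nitrous oxide to an alkene. Nitrous oxide is a chain of three atoms: N3 at one end with a negative formal charge, N6 in the middle with a positive formal charge, and O4 at the other end. The two ends of this chain are the atoms that bond to the alkene. The new O4-C2 bond forms at the carbon with the ester group, and the new N3-C1 bond forms at the carbon with the hydrogen. C2-C1 drops to a single bond, and O4-N6 drops to a single bond. The product, `CCOC(=O)[C@@:2]12CCCC[C@@H:1]1[N:3]=[N:6][O:4]2`, has a new ring through C1, C2, O4, N6 and N3, and it carries no formal charges. C2 now bears the ester group and O4, and C1 bears its hydrogen and N3. Both barriers are electronic energies in the gas phase, counted from the separated molecules, on geometries from B3LYP-D3(BJ)/def2-SVP. -3.7 kcal/mol: by so much this step's barrier moves from M06-2X/def2-TZVP, 34.2 kcal/mol, to ωB97M-V/def2-TZVP, 30.5 kcal/mol. The median move among 284 steps of its class computed alike is -2.9 kcal/mol; eight of ten moves range from -3.3 kcal/mol to -2.6 kcal/mol: this step lies under the lower end of that span. The ωB97M-V/def2-TZVP barrier of a next step computed alike is estimated from its M06-2X/def2-TZVP barrier by adding the class's median, and 0.4 kcal/mol is the allowance: for eight of ten or more of the counted steps the allowance was enough. Left as they are, this step's two barriers are 3.7 kcal/mol apart; the sum comes to 31.3 kcal/mol with the median, 0.8 kcal/mol away: outside the allowance. This step belongs to the 284 steps counted.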